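The 2-pyridyl member: `C[C:3](=O)[O:5]/[CH:9]=[CH:4]\[C:2](c1ccccn1)=[O:6]>>C[C:3](=O)[O:6]/[C:2](c1ccccn1)=[CH:4]\[CH:9]=[O:5]`

The 1,3-dioxolan-2-yl member: `C[C:3](=O)[O:5]/[CH:9]=[CH:4]\[C:2](C1OCCO1)=[O:6]>>C[C:3](=O)[O:6]/[C:2](C1OCCO1)=[CH:4]\[CH:9]=[O:5]`

The two reactions shown share their class: either one, taken from left to right as drawn, is a 1,5-shift of an acyl group between the two oxygens of an enol ester of a 1,3-dicarbonyl compound.

The single change between the two structures is the group on C2: a 2-pyridyl group in the 2-pyridyl member, a 1,3-dioxolan-2-yl group in the 1,3-dioxolan-2-yl member. The 2-pyridyl group is a six-membered ring with one nitrogen, joined through the ring carbon next to that nitrogen. The 1,3-dioxolan-2-yl group is a five-membered ring with two oxygens, joined through the ring carbon between them. Left-hand side, for both members: the acetyl carbon C3 is bonded to O5, O5 is bonded to the alkene carbon C9, and C2 carries O6 as a ketone oxygen. Right-hand side: C3 is bonded to O6, and C9 carries O5 as an aldehyde oxygen. The new bond is O6-C3, formed on the right-hand side; O5-C3 is lost. As drawn, O6-C2 drops to a single bond, C2-C4 rises to a double bond, C4-C9 drops to a single bond, and C9-O5 rises to a double bond. The changed group stands on C2 on each side, and C2 is itself an atom whose bonds change: a ketone carbon on the left-hand side, an alkene carbon on the right-hand side.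

Lower means further towards the negative; at 1.0 kcal/mol or less apart, two reaction energies are too close to call; one definition serves both members: right-hand side less left-hand side, taken between the reactant and the product, each at its lowest located minimum; the four numbers rest on the structures optimised at B3LYP-D3(BJ)/def2-SVP, on which the harmonic frequencies are computed at the same level; the four reaction energies are computed at B3LYP-D3(BJ)/def2-SVP for the gas phase; the conditions behind a free energy are an ideal gas at 1 atm for each molecule, and 298.15 K. The 2-pyridyl member's reaction energy in electronic energy amounts to 2.0 kcal/mol, the 1,3-dioxolan-2-yl member's to 0.2 kcal/mol: the 1,3-dioxolan-2-yl member is lower in reaction energy by 1.8 kcal/mol. In free energy, 2.5 kcal/mol is computed as the reaction energy of the 2-pyridyl member, 0.6 kcal/mol as that of the 1,3-dioxolan-2-yl member; the 1,3-dioxolan-2-yl member's reaction energy is the lower of the two, by 1.9 kcal/mol. On paper, the 1,3-dioxolan-2-yl member's reaction forwards and the 2-pyridyl member's backwards add up to an exchange, whose energy is the 1,3-dioxolan-2-yl member's reaction energy less the 2-pyridyl member's. The 2-pyridyl member's reaction energy shifts by +0.5 kcal/mol between electronic energy and free energy; the 1,3-dioxolan-2-yl member's shifts by +0.4 kcal/mol; with its sign, the difference is -1.8 kcal/mol before and -1.9 kcal/mol after the change, 0.1 kcal/mol apart. For 294 pairs from 224 reactions of the class, 0.4 kcal/mol is the median size of a difference's change, 0.4 kcal/mol that of a reaction energy's shift; in eight pairs out of ten the change is 0.8 kcal/mol or less; a lower member is named in electronic energy in 76 pairs; in free energy that member stays lower in 54, gives way in none, and the call is too close in 22; this pair is part of that count. For one more pair from the class, take the difference as it stands in electronic energy and use that value in free energy: eight pairs out of ten stay within 0.8 kcal/mol; the lower member stays the lower in 54 of 76 pairs that can be ranked; in this class one reaction energy alone shifts no more than a difference changes: 0.4 kcal/mol against 0.4 kcal/mol in the median; whether the harmonic treatment is right in itself, these counts do not say. Held against that rule, this pair's difference changes by 0.1 kcal/mol, within the rule's 0.8 kcal/mol; the 1,3-dioxolan-2-yl member stays the lower member, in electronic energy and in free energy.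

How often such an estimate holds was counted on some computed cases of the class; for further cases it may hold less often.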